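`O=[C:4]1[CH2:9][C@H:6](c2ccncc2)[O:1]1>>O=[C:4]=[O:1].c1cc([CH:6]=[CH2:9])ccn1`

`O=C[C@H:6]1[CH2:9][C:4](=O)[O:1]1>>O=C[CH:6]=[CH2:9].O=[C:4]=[O:1]`

Each of the two reactions drawn here, read from left to right, is a loss of carbon dioxide from a beta-lactone ([2+2] cycloreversion to an alkene).

The single change between the two structures is the group on C6, an atom that loses a bond in the reaction: a pyridine ring in the 4-pyridyl member, bound through the ring carbon opposite its nitrogen, and an aldehyde group in the formyl member, bound through the formyl carbon. Each reactant is a cyclic ester with a four-membered ring of three carbons and one oxygen. In both members the ring runs from O1 to C4, C9 and C6 and back to O1. C4 is the ester carbonyl carbon and bears an oxygen outside the ring; C9 is a methylene group; C6 bears one hydrogen and the varied group. The same two bonds break in both reactions, C9-C4 and C6-O1, and no bond forms between atoms that start unbonded. C9-C6 rises to a double bond, and O1-C4 rises to a double bond. No atom of the varied group changes a bond as drawn. C4 leaves with its two oxygens as carbon dioxide in both reactions. C9 and C6 remain as an alkene with a methylene end: the 4-pyridyl member gives a vinylpyridine, and the formyl member gives acrolein.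

Which barrier is the lower is said only for gaps over 1.0 kcal/mol; the numbers compared are electronic energies in the gas phase; either member's barrier starts from the reactant at its lowest located minimum; one set of geometries, from B3LYP-D3(BJ)/def2-SVP, serves both levels.

At B3LYP-D3(BJ)/def2-SVP, the 4-pyridyl member has a barrier of 35.2 kcal/mol and the formyl member one of 38.9 kcal/mol; the gap is 3.7 kcal/mol, and the lower barrier is the 4-pyridyl member's.

At ωB97M-V/def2-TZVP the barrier is 42.0 kcal/mol for the 4-pyridyl member and 45.0 kcal/mol for the formyl member: the two lie 3.0 kcal/mol apart, and the 4-pyridyl member has the lower barrier.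

Between B3LYP-D3(BJ)/def2-SVP and ωB97M-V/def2-TZVP the two barriers move by +6.8 kcal/mol (the 4-pyridyl member) and +6.1 kcal/mol (the formyl member); taken as the formyl member's barrier less the 4-pyridyl member's, the gap is +3.7 kcal/mol at B3LYP-D3(BJ)/def2-SVP and +3.0 kcal/mol at ωB97M-V/def2-TZVP, a move of 0.7 kcal/mol.

Taking the counted pairs of the class together, 196 pairs of 106 reactions, barriers move by 6.1 kcal/mol in the median, gaps by 0.8 kcal/mol, each taken without its sign; in eight of ten pairs the gap moves by 2.0 kcal/mol at most; among the 151 pairs with a called gap at B3LYP-D3(BJ)/def2-SVP the order is the same at ωB97M-V/def2-TZVP for 119, the other way round for 4 and too close to call for 28; this pair is among those counted.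

Should a further pair of this class come up, the estimate of the gap at ωB97M-V/def2-TZVP is the gap at B3LYP-D3(BJ)/def2-SVP, to within 2.0 kcal/mol in eight cases of ten; a single barrier is another matter: its median move, 6.1 kcal/mol, is at least twice the gap's, 0.8 kcal/mol; how true either level is lies outside these numbers.

Worked on this pair: a move of 0.7 kcal/mol, within the 2.0 kcal/mol that eight of ten keep; and the order stands: the lower barrier is the 4-pyridyl member's at B3LYP-D3(BJ)/def2-SVP and at ωB97M-V/def2-TZVP.

How often such an estimate holds was counted on some computed cases of the class; for further cases it may hold less often.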